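`Cl/[CH:9]=[CH:3]/[CH:2]=[CH2:5].CC(=O)/[CH:8]=[CH:4]/Cl`

Each of the six reactions starts from the same partner, `CC(=O)/[CH:8]=[CH:4]/Cl`. In it C8 bears an acetyl group, C4 bears a chlorine atom, and a double bond joins C8 to C4. The other partner is a diene whose four chain carbons run C9, C3, C2, C5, as in `Cl/[CH:9]=[CH:3]/[CH:2]=[CH2:5]`. C5 is a methylene end and carries no group, while C9 carries one hydrogen atom and the group that varies. Two bonds form in the same step: C5-C4 forms between the methylene end and the carbon with the chlorine atom, and C9-C8 forms between the carbon with the varied group and the carbon with the acetyl group. At the transition state the reacting atoms form a ring of six atoms. C2-C3 rises to a double bond, C5-C2 drops to a single bond, C3-C9 drops to a single bond and C4-C8 drops to a single bond. The chloro member shows the whole change: `Cl/[CH:9]=[CH:3]/[CH:2]=[CH2:5].CC(=O)/[CH:8]=[CH:4]/Cl>>CC(=O)[C@H:8]1[C@@H:9](Cl)[CH:3]=[CH:2][CH2:5][C@@H:4]1Cl`. In its product `CC(=O)[C@H:8]1[C@@H:9](Cl)[CH:3]=[CH:2][CH2:5][C@@H:4]1Cl` the varied group and the acetyl group stand on neighbouring ring carbons, C9 and C8, and the chlorine atom of the partner stands on C4, the other ring neighbour of C8.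

Only the group on C9 differs from member to member. The dienes are `[CH2:5]=[CH:2]/[CH:3]=[CH:9]/Cl` for the chloro member, `[CH2:5]=[CH:2]/[CH:3]=[CH:9]/C(F)(F)F` for the trifluoromethyl member, `[CH2:5]=[CH:2]/[CH:3]=[CH:9]/C#N` for the cyano member, `[CH2:5]=[CH:2]/[CH:3]=[CH:9]/C` for the methyl member, `[CH2:5]=[CH:2]/[CH:3]=[CH:9]/Br` for the bromo member and `[CH2:5]=[CH:2]/[CH:3]=[CH:9]/F` for the fluoro member. The atom bonded to C9 is a halogen in the chloro, bromo and fluoro members. It is a carbon in the trifluoromethyl, cyano and methyl members, and that carbon bears three fluorine atoms, a triple bond to nitrogen and three hydrogen atoms respectively. Each varied group stands directly on a reacting atom, and the acetyl group stands on the atom that C9 is to meet.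

From the structures alone, one would expect the partner with the acetyl group and the chlorine atom to be poor in electrons. The forecaster reasoned that the barrier should therefore fall as the diene became richer and rise as it became poorer. The forecaster reasoned that the methyl group would be the one donor of the set, and that this small group would give the lowest barrier. The halogens were thought to be two-faced, with a lone pair that would donate into the diene and an inductive pull that would work against it. The forecaster judged that bromine would pull the least of the three and would sit just above methyl. Chlorine should pull somewhat harder and should come next. The forecaster reasoned that fluorine would pull the hardest and, mistakenly, that its lone pair would overlap poorly with the carbon framework (its overlap is in fact the best among the halogens), so that it would be the least helpful halogen and would stand highest of the three. The forecaster argued that the trifluoromethyl group would withdraw strongly by induction and would press against the acetyl group, and that the barrier would go up further. The cyano group was expected to do the most damage despite its slim shape. The forecaster reasoned that it would withdraw by conjugation and would extend the conjugated system of the diene, and that this gain in the reactant would be lost as C9 pyramidalized. It should therefore give the highest barrier of all.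

What follows is electronic energy at ωB97M-V/def2-TZVP on geometries from B3LYP-D3(BJ)/def2-SVP in the gas phase wherever nothing else is named, with each barrier counted from the separated molecules. On the six barriers: the blind forecast that the barriers would rise in the order the methyl member, the bromo member, the chloro member, the fluoro member, the trifluoromethyl member and the cyano member stays open: the calculation does not settle it: in rising order of the barrier in electronic energy above the separated molecules at ωB97M-V/def2-TZVP//B3LYP-D3(BJ)/def2-SVP in the gas phase: the fluoro member, 16.2 kcal/mol, and the bromo member, 16.6 kcal/mol, and the chloro member, 16.6 kcal/mol, and the methyl member, 16.7 kcal/mol, and the cyano member, 16.8 kcal/mol, and the trifluoromethyl member, 17.0 kcal/mol, about the same. The series spans a range of 0.8 kcal/mol between the lowest and the highest value of the barrier in electronic energy above the separated molecules at ωB97M-V/def2-TZVP//B3LYP-D3(BJ)/def2-SVP in the gas phase in the series.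

Which other quantity changes from member to member? A candidate is the energy of the whole reaction, taken in the same sequence of groups as the dienes above. With chlorine on C9, the calculation arrives at a reaction energy for the chloro member of -46.6 kcal/mol in electronic energy between the separate, relaxed molecules of the two sides at ωB97M-V/def2-TZVP//B3LYP-D3(BJ)/def2-SVP in the gas phase. The trifluoromethyl group on C9 comes with a reaction energy for the trifluoromethyl member of -45.9 kcal/mol in electronic energy between the separate, relaxed molecules of the two sides at ωB97M-V/def2-TZVP//B3LYP-D3(BJ)/def2-SVP in the gas phase. For the diene with the cyano group, the computed value is a reaction energy for the cyano member of -42.7 kcal/mol in electronic energy between the separate, relaxed molecules of the two sides at ωB97M-V/def2-TZVP//B3LYP-D3(BJ)/def2-SVP in the gas phase. A methyl group in that place brings a reaction energy for the methyl member of -44.6 kcal/mol in electronic energy between the separate, relaxed molecules of the two sides at ωB97M-V/def2-TZVP//B3LYP-D3(BJ)/def2-SVP in the gas phase. Bromine on C9 goes with a reaction energy for the bromo member of -47.5 kcal/mol in electronic energy between the separate, relaxed molecules of the two sides at ωB97M-V/def2-TZVP//B3LYP-D3(BJ)/def2-SVP in the gas phase. Fluorine on C9 is paired with a reaction energy for the fluoro member of -47.2 kcal/mol in electronic energy between the separate, relaxed molecules of the two sides at ωB97M-V/def2-TZVP//B3LYP-D3(BJ)/def2-SVP in the gas phase. Across the series the barrier in electronic energy above the separated molecules at ωB97M-V/def2-TZVP//B3LYP-D3(BJ)/def2-SVP in the gas phase shows no usable straight-line relation with the reaction energy in electronic energy between the separate, relaxed molecules of the two sides at ωB97M-V/def2-TZVP//B3LYP-D3(BJ)/def2-SVP in the gas phase.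

The next question concerns the transition states themselves. By bond order is meant the Wiberg bond order in the IAO basis, at B3LYP-D3(BJ)/def2-SVP. The transition state is early in all six members. On average the two forming bonds stand at 34% of their change in bond order at the transition state of the fluoro member, and on average the two forming bonds stand at 36% of their change in bond order at the transition state of the cyano member.

How long are the two forming bonds at these points? The optimised structures place them at 2.07 Å for C5-C4 and 2.46 Å for C9-C8 at the transition state of the chloro member, 2.08 Å for C5-C4 and 2.43 Å for C9-C8 at the transition state of the trifluoromethyl member and 2.05 Å for C5-C4 and 2.47 Å for C9-C8 at the transition state of the cyano member. The remaining three members have 2.05 Å for C5-C4 and 2.54 Å for C9-C8 at the transition state of the methyl member, 2.06 Å for C5-C4 and 2.47 Å for C9-C8 at the transition state of the bromo member and 2.10 Å for C5-C4 and 2.44 Å for C9-C8 at the transition state of the fluoro member. Which of the two bonds has come further in single members? At the transition state of the methyl member, C9-C8 is less advanced than C5-C4, and at the transition state of the fluoro member, C5-C4 is further along than C9-C8.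

Finally, how evenly do the two bonds change? The calculation has a synchronicity of 0.69 at the transition state of the chloro member, a synchronicity of 0.74 at the transition state of the trifluoromethyl member and a synchronicity of 0.69 at the transition state of the cyano member. The remaining three members show a synchronicity of 0.64 at the transition state of the methyl member, a synchronicity of 0.69 at the transition state of the bromo member and a synchronicity of 0.72 at the transition state of the fluoro member.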